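Question: when the azide `COc1ccc([N:2]=[N+:3]=[N-:6])cc1` adds across the ring double bond of `C[C:4]1=[CH:9]C1`, which end of the azide goes to the methyl-bearing carbon, and how high does each path's barrier stand?

Start with what the drawings show. The azide is a chain of three nitrogens, N2, N3 and N6. N2 carries the methoxyphenyl ring, N3 sits in the middle with a formal positive charge, and N6 is the open end with a formal negative charge. The other molecule is a ring of three carbons. Its double bond joins C4, which bears a methyl group, and C9, which bears a hydrogen. The remaining ring carbon is a methylene group and takes no part.

The fork lies in the orientation alone. On the path named methyl-bearing carbon at terminal nitrogen, N2-C9 forms and N6-C4 forms, which gives `COc1ccc([N:2]2[N:3]=[N:6][C@:4]3(C)C[C@H:9]23)cc1`. On the path named methyl-bearing carbon at substituted nitrogen, N2-C4 forms and N6-C9 forms, which gives `COc1ccc(N2N=N[C@H]3C[C@]32C)cc1`. In each case the reacting atoms make a ring of five atoms at the transition state, and the product keeps the small carbon ring fused to the new one.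

From the structures alone, the forecaster weighed two effects. The forecaster reasoned that the methyl group would polarise the double bond only weakly, and that the orbital preference for joining N6 to C9 would partly cancel itself. The forecaster thought that the aryl group on N2 would find less room over the methyl-bearing C4 than over C9, and that the bare N6 would tolerate the methyl group beside it. The forecaster expected that this spatial factor would decide, and that the path with C4 at the terminal nitrogen would have the lower barrier.

For all energies that come now, the level is ωB97M-V/def2-TZVP//B3LYP-D3(BJ)/def2-SVP in the gas phase and the energies are given in electronic energy, unless something else is named; a barrier is counted from the separated molecules. On the order of the two barriers, the blind forecast that the methyl-bearing carbon at terminal nitrogen path would have the lower barrier does not hold: the barrier in electronic energy above the separated molecules at ωB97M-V/def2-TZVP//B3LYP-D3(BJ)/def2-SVP in the gas phase on the methyl-bearing carbon at terminal nitrogen path, 15.7 kcal/mol, is higher than that on the methyl-bearing carbon at substituted nitrogen path, 14.4 kcal/mol. The size of the gap: the blind forecast of 1.5 kcal/mol for the gap by which the methyl-bearing carbon at terminal nitrogen path would lie below the other, both barriers taken in electronic energy above the separated molecules at ωB97M-V/def2-TZVP//B3LYP-D3(BJ)/def2-SVP in the gas phase, came out 2.8 kcal/mol too large.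

Now each path to its saddle point, beginning with the geometry. The optimised structure has 2.25 Å for N2-C9 and 2.24 Å for N6-C4 at the transition state of the methyl-bearing carbon at terminal nitrogen path. Turning to the other orientation, N2-C4 at the transition state of the methyl-bearing carbon at substituted nitrogen path, 2.29 Å, is longer than N6-C9, 2.20 Å.

How far have the new bonds come? Here by bond order is meant the Wiberg bond order in the IAO basis, at B3LYP-D3(BJ)/def2-SVP. By that measure, the mean share of their change in bond order that the two forming bonds have made at the transition state of the methyl-bearing carbon at substituted nitrogen path, 25%, and that at the transition state of the methyl-bearing carbon at terminal nitrogen path, 25%, are about the same. As to the place of the saddle points along the way, the transition state is early in both paths. Within the first orientation, N6-C4 and N2-C9 are about equally far along at the transition state of the methyl-bearing carbon at terminal nitrogen path. A single index of how evenly the bond changes proceed sets the two saddle points side by side: the synchronicity at the transition state of the methyl-bearing carbon at substituted nitrogen path, 0.90, is smaller than that at the transition state of the methyl-bearing carbon at terminal nitrogen path, 0.98.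

What lies beyond the saddle points? For the two products, the reaction energy in electronic energy between the separate, relaxed molecules of the two sides at ωB97M-V/def2-TZVP//B3LYP-D3(BJ)/def2-SVP in the gas phase on the methyl-bearing carbon at terminal nitrogen path, -55.2 kcal/mol, is lower than that on the methyl-bearing carbon at substituted nitrogen path, -54.1 kcal/mol.

The barriers can also be taken at the level of the geometries, where the barrier in electronic energy above the separated molecules at B3LYP-D3(BJ)/def2-SVP in the gas phase on the methyl-bearing carbon at terminal nitrogen path, 10.4 kcal/mol, is higher than that on the methyl-bearing carbon at substituted nitrogen path, 9.1 kcal/mol.

The answer to the question: the methyl-bearing carbon at substituted nitrogen path is favoured over the methyl-bearing carbon at terminal nitrogen path, of the paths computed. In the calculation, the barrier in electronic energy above the separated molecules at ωB97M-V/def2-TZVP//B3LYP-D3(BJ)/def2-SVP in the gas phase of the methyl-bearing carbon at terminal nitrogen path lies 1.3 kcal/mol above that of the methyl-bearing carbon at substituted nitrogen path.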